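Let us start with what the two paths share. On the board we have the alkyne `C#CC(C)(C)F` and, beside it, `CSO`; with the reacting atoms labelled they are `CC(C)(F)[C:4]#[CH:1]` and `C[S:7][OH:3]`. C1 is the terminal alkyne carbon and still carries its own hydrogen. C4 is the inner alkyne carbon, joined to the carbon that holds the fluorine and the two methyl groups. In the second molecule, S7 holds a methyl group and O3, and O3 holds H3. Whichever way we draw it, O3-H3 breaks, S7 takes a new bond to one alkyne carbon, H3 takes a new bond to the other, and O3 stays on S7. C4-C1 is drawn triple in the alkyne and double in each product, and S7-O3 goes from single to double.

The fork lies in which carbon receives which atom. One path we draw as `CC(C)(F)[C:4]#[CH:1].C[S:7][OH:3]>>CC(C)(F)/[CH:4]=[CH:1]/[S@:7](C)=[O:3]`: C1-S7 forms, and C4-H3 forms in the same step. The product, `C[S@:7](=[O:3])/[CH:1]=[CH:4]/C(C)(C)F`, has the sulfur on the terminal carbon, and the former H3 sits on C4. The other path we draw as `CC(C)(F)[C:4]#[CH:1].C[S:7][OH:3]>>CC(C)(F)[C:4](=[CH2:1])[S@:7](C)=[O:3]`: C4-S7 forms, and C1-H3 forms in the same step. Its product, `[CH2:1]=[C:4]([S@:7](C)=[O:3])C(C)(C)F`, has the sulfur on the inner carbon, and C1 ends as a methylene end with two hydrogens.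

That leaves three questions for us. What do the two transition states look like? How high is each barrier? And in what do the two saddle points differ?

We take the path with sulfur at C1 and go to its saddle point, where the optimised structure has 1.52 Å for C4-H3 and 2.34 Å for C1-S7 and 1.11 Å for O3-H3 at the transition state of the sulfur at less substituted carbon path. On the path with sulfur at C4, the calculation has 1.54 Å for C1-H3 and 2.32 Å for C4-S7 and 1.11 Å for O3-H3 at the transition state of the sulfur at more substituted carbon path. Now we want to ask how far these bonds have come, and for that we fix our measures: the bond orders are of Wiberg's kind, in the IAO basis and the charges are IAO charges, at B3LYP-D3(BJ)/def2-SVP. Where do the saddle points stand along their paths? The transition state is early in both paths.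

Now the heights of these two saddle points. What follows is electronic energy at ωB97M-V/def2-TZVP on geometries from B3LYP-D3(BJ)/def2-SVP in the gas phase, with each barrier counted from the separated molecules, wherever nothing else is named. For the pair of them, the sulfur at more substituted carbon path is favoured over the sulfur at less substituted carbon path, of the paths computed. In numbers, from the sulfur at more substituted carbon path to the sulfur at less substituted carbon path the barrier in electronic energy above the separated molecules at ωB97M-V/def2-TZVP//B3LYP-D3(BJ)/def2-SVP in the gas phase goes up by 3.1 kcal/mol, from 8.5 kcal/mol to 11.6 kcal/mol.

What sets the two transition states apart? We begin with what they have in common: the two paths are about the same in the O3-H3 distance, the charge on S7, the charge on O3 and the charge on H3, all at the transition state. Our attention turns to the two alkyne carbons, the atoms where the drawings part. With sulfur at C1, the calculation has -0.20 e on C4 at the transition state of the sulfur at less substituted carbon path and -0.20 e on C1. With sulfur at C4, it has -0.36 e on C1 at the transition state of the sulfur at more substituted carbon path and -0.06 e on C4.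

Next, the three drawn bonds on each path. Which has come furthest? At the transition state of the sulfur at less substituted carbon path, C4-H3 is less advanced than C1-S7, and at the transition state of the sulfur at less substituted carbon path, O3-H3 is less advanced than C1-S7. For the two bonds to H3 on that path, O3-H3 and C4-H3 are about equally far along at the transition state of the sulfur at less substituted carbon path. We go across to the other drawing: at the transition state of the sulfur at more substituted carbon path, C4-S7 is further along than C1-H3, and C4-S7 is further along than O3-H3 at the transition state of the sulfur at more substituted carbon path. For its two bonds to H3, at the transition state of the sulfur at more substituted carbon path, C1-H3 and O3-H3 are about equally far along.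

The two products are still on the board. How do their energies compare? The reaction energy in electronic energy between the separate, relaxed molecules of the two sides at ωB97M-V/def2-TZVP//B3LYP-D3(BJ)/def2-SVP in the gas phase on the sulfur at more substituted carbon path, -33.1 kcal/mol, is higher than that on the sulfur at less substituted carbon path, -34.5 kcal/mol. One more look at the two barriers: the barrier in electronic energy above the separated molecules at B3LYP-D3(BJ)/def2-SVP in the gas phase on the sulfur at more substituted carbon path, 2.1 kcal/mol, is lower than that on the sulfur at less substituted carbon path, 6.2 kcal/mol.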